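Let us begin with what the forecaster has on the board: the structures, the bonds that change, the level and the medium, and no number from the calculation at all. We write the step out: `Fc1cccc(-c2cc[c:3]([N:9]=[N+:4]=[N-:8])[n:5]c2)c1>>Fc1cccc(-c2cc[c:3]3[n:9][n:4][n:8][n:5]3c2)c1`.

The step drawn here, read from left to right, is an azide-tetrazole ring closure.

We read the left side together. A pyridine ring of six atoms carries the azide on C3, and C3 stands next to the ring nitrogen N5. The azide chain runs N9, N4, N8, with N8 at its free end. A fluorophenyl group sits on another carbon of the pyridine. On the right side N8 is bonded to N5, so a new five-membered ring closes through C3, N9, N4, N8 and N5, fused to the pyridine. N5-N8 is the one bond that forms.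

Now we follow the forecaster from these drawings. The forecaster pictured the lone pair of N5 adding to N8 as the azide swings round. It reasoned that the cost would lie mostly in bending the azide away from its near-linear shape. It expected a partial price from the pyridine ring as well, repaid by the new bicyclic system. The forecaster judged that the fluorophenyl group would matter little, so the barrier should stay close to that of the parent compound. It expected N5-N8 at the transition state to be well stretched from its final length, with the two nitrogens already clearly oriented. The forecaster reasoned that the step would be only mildly exothermic, and that a concerted geometric reorganization should put the transition state near the middle of the path.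

Now we turn to the calculation, and we need a convention for its energies. What follows is electronic energy at ωB97M-V/def2-TZVP on geometries from B3LYP-D3(BJ)/def2-SVP in the gas phase wherever nothing else is named, with each barrier counted from the reactant at its lowest located minimum.

We ask how high the climb is, and we begin with the surroundings. Going from the gas phase to the SMD (solvation model based on density) continuum model of acetonitrile at B3LYP-D3(BJ)/def2-SVP, in electronic energy, lowers the barrier, counted from the reactant at its lowest located minimum, by 2.3 kcal/mol. Going from the gas phase to the SMD (solvation model based on density) continuum model of toluene at B3LYP-D3(BJ)/def2-SVP, in electronic energy, lowers the barrier, counted from the reactant at its lowest located minimum, by 1.4 kcal/mol.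

Now we go up the ladder of methods. The barrier in electronic energy above the reactant at its lowest located minimum in the gas phase, always with the saddle point and the minima on both sides as optimised at B3LYP-D3(BJ)/def2-SVP, comes to 20.8 kcal/mol at B3LYP-D3(BJ)/def2-SVP, 17.9 kcal/mol at B3LYP-D3(BJ)/6-31G(d), 22.7 kcal/mol at M06-2X/6-311+G(d,p), 22.1 kcal/mol at ωB97X-D/def2-SVP and 20.2 kcal/mol at ωB97M-V/def2-TZVP. The blind forecast of 21.0 kcal/mol for the barrier in electronic energy above the reactant at its lowest located minimum at ωB97M-V/def2-TZVP//B3LYP-D3(BJ)/def2-SVP in the gas phase came out 0.8 kcal/mol too high, which counts as a hit.

Let us put the saddle point itself on the board. It comes with a single imaginary frequency of 268i cm-1. The optimised structure has N5-N8 measuring 1.97 Å at the transition state. The forecast of 1.95 Å for N5-N8 came out 0.02 Å too short, which counts as a hit. The path ends with N5-N8 measuring 1.35 Å at the product end of the path. Between the two ends of the step lies a reaction energy of -4.1 kcal/mol in electronic energy between the separate, relaxed molecules of the two sides at ωB97M-V/def2-TZVP//B3LYP-D3(BJ)/def2-SVP in the gas phase.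

We want to see the electrons as well, so we fix our terms. Charges are IAO charges and bond orders are Wiberg bond orders in the IAO basis, at B3LYP-D3(BJ)/def2-SVP.

We take the two atoms of the new bond. The path opens with N5 with a charge of -0.31 e at the reactant end of the path and N8 with a charge of -0.13 e. The saddle point has N5 with a charge of -0.18 e at the transition state and N8 with a charge of -0.07 e.

How far have the bonds come at that point? We find N5-N8 with a bond order of 0.45, C3-N9 with a bond order of 1.19 and N4-N8 with a bond order of 2.09. N5-N8 has made 37% of its change in bond order. Along the path the bonds change in one stage. The blind forecast that the transition state would be central does not hold: this is an early transition state.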